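The forecaster saw two structures and the bonds that change, along with the level, the medium and the questions to be answered. It saw no number of the calculation: no energy, no length and no bond order.

What do those structures show? The reaction as drawn is `CC[N+:7](=[CH2:1])[O-:6].Brc1ccc([C:4]#[CH:8])cc1>>CC[N:7]1[CH2:1][CH:8]=[C:4](c2ccc(Br)cc2)[O:6]1`. As drawn, from left to right, this step is a 1,3-dipolar cycloaddition of a nitrone to an alkyne. Partner A is `[CH2:1]=[N+:7]([O-:6])CC`, which bears C1, O6 and N7, and partner B is `[CH:8]#[C:4]c1ccc(Br)cc1`, which bears C4 and C8.

In partner A, C1 is doubly bonded to N7, which carries an ethyl group and a formal positive charge, and O6 on N7 carries a formal negative charge. In partner B, C8 bears a hydrogen and C4 bears the bromophenyl ring, with a triple bond between the two carbons. Two bonds form, C1-C8 and O6-C4. C1-N7 drops to a single bond, and C8-C4 stands as a double bond in the product. The product holds a ring of five atoms: C1, C8, C4, O6 and N7.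

How high should the barrier be? The forecaster reasoned that an alkyne would be a poor partner here, but it thought the unsubstituted carbon C1 would keep the climb in check. The forecaster concluded with one figure, counted from the complex of the two partners.

What should the two forming bonds measure at the transition state? The forecaster reasoned that C1-C8 would be the shorter of them. It mistook the carbon C1 for the nucleophilic end, which in a nitrone is the oxygen, and thought C1 and the terminal carbon C8 would meet readily. It expected O6-C4 to stay longer at C4, the carbon with the ring. The forecaster inferred both lengths from typical distances.

What should the transition state look like? The forecaster argued that the bonds would still be long and that the alkyne would have bent only slightly. It concluded that the transition state would be early.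

The calculation now takes up these questions in turn, starting with the energy. Energies are given in electronic energy at ωB97M-V/def2-TZVP//B3LYP-D3(BJ)/def2-SVP in the gas phase and a barrier is counted from the complex of the two partners, unless something else is named.

What does it cost to bring the partners into their shapes at the saddle point? The electronic distortion energy of partner B at B3LYP-D3(BJ)/def2-SVP in the gas phase, 9.4 kcal/mol, is smaller than that of partner A, 11.3 kcal/mol. Against those two costs stands an electronic interaction energy of -14.0 kcal/mol between the two distorted partners at the transition state at B3LYP-D3(BJ)/def2-SVP in the gas phase.

How high is the climb from the complex? Level after level on the same structures (the saddle point and the minima on both sides, from B3LYP-D3(BJ)/def2-SVP), the barrier in electronic energy above the complex of the two partners in the gas phase reads 14.4 kcal/mol at B3LYP-D3(BJ)/def2-SVP, 12.6 kcal/mol at PBE0-D3(BJ)/def2-SVP, 14.6 kcal/mol at PBE0-D3(BJ)/def2-TZVP, 19.2 kcal/mol at ωB97X-D/def2-TZVP and 18.0 kcal/mol at ωB97M-V/def2-TZVP. The blind forecast of 17.0 kcal/mol for the barrier in electronic energy above the complex of the two partners at ωB97M-V/def2-TZVP//B3LYP-D3(BJ)/def2-SVP in the gas phase proved 1.0 kcal/mol too low, which counts as a hit.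

What lies at the other end of the path? The closed ring stands at a -45.4 kcal/mol reaction energy at ωB97M-V/def2-TZVP//B3LYP-D3(BJ)/def2-SVP in the gas phase, in electronic energy, between the minima at the two ends of the path.

What kind of point is the saddle? The optimised structure has a single imaginary frequency of 400i cm-1, and the path has a single stage. Both forming bonds take part in that motion: C1-C8 makes up 76% of the stretching of the two forming bonds in the imaginary mode, and O6-C4 makes up 24% of the stretching of the two forming bonds in the imaginary mode.

Now the bond between the two carbons. The saddle point has C1-C8 measuring 2.10 Å at the transition state. The forecast of 2.20 Å for C1-C8 proved 0.10 Å too long, which counts as a hit.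

The carbon-oxygen bond comes next, with O6-C4 measuring 2.28 Å. The forecast of 2.40 Å for O6-C4 proved 0.12 Å too long, which counts as a hit.

The finished ring offers the yardstick for both, with C1-C8 measuring 1.50 Å at the product end of the path and O6-C4 measuring 1.37 Å.

Which pair of frontier orbitals stands closer across the two partners? The gap from the HOMO of partner A to the LUMO of partner B at B3LYP-D3(BJ)/def2-SVP, 4.7 eV, is smaller than the gap from the HOMO of partner B to the LUMO of partner A at B3LYP-D3(BJ)/def2-SVP, 5.8 eV.

Which way has charge moved at the saddle point? The bond orders are of Wiberg's kind, in the IAO basis and the charges are IAO charges, at B3LYP-D3(BJ)/def2-SVP. In the calculation, partner A has given up 0.05 e of charge at the transition state, and partner B has taken up 0.05 e of charge at the transition state.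

How far have the bonds come? The two new bonds stand at a bond order of 0.39 for C1-C8 at the transition state and a bond order of 0.24 for O6-C4. Among the bonds already present in the partners, the calculation shows a bond order of 1.37 for C1-N7, a bond order of 2.44 for C8-C4 and a bond order of 1.26 for N7-O6. In terms of progress, C1-C8 has covered 38% of the way to its product bond order, and O6-C4 has covered 23% of the way to its product bond order. On average the two forming bonds stand at 31% of their change in bond order.

That leaves the look of the saddle point as a whole. The blind forecast that the transition state would be early holds: this is an early transition state.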